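`C[C:5](C)=[S+:2][O-:6].C[C:9]#[CH:8]>>C[C:5]1(C)[S:2][O:6][C:9](C)=[CH:8]1`

`C[C:5](C)=[S+:2][O-:6].O=[N+]([O-])c1cccc([C:9]#[CH:8])c1>>C[C:5]1(C)[S:2][O:6][C:9](c2cccc([N+](=O)[O-])c2)=[CH:8]1`

One class holds both reactions shown: taken from left to right as drawn, either one is a 1,3-dipolar cycloaddition of a sulfine (a thiocarbonyl oxide) to an alkyne.

In both reactions the left-hand side holds the same sulfine, in which S2 carries a formal positive charge and is double-bonded to C5 and single-bonded to O6, and O6 carries a formal negative charge; C5 bears two methyl groups. Beside the sulfine stands a terminal alkyne, whose triple bond C8-C9 joins the hydrogen-bearing carbon C8 to the substituted carbon C9. The right-hand side of each reaction is one neutral molecule with a ring of five atoms: C5, S2, O6, C9 and C8, in this sequence around the ring. Two bonds are new on that side: C5-C8 joins the sulfine carbon to the terminal alkyne carbon, and O6-C9 joins the sulfine oxygen to the substituted alkyne carbon. The bond C5-S2 is double on the left and single on the right. The bond C8-C9 is triple on the left and double on the right. The formal charges on S2 and O6 are gone on the right. The one group that is changed stands on C9, an atom whose bonds change, and it stands there on both sides. In the methyl member it is a methyl group. In the 3-nitrophenyl member it is a 3-nitrophenyl group, bonded to C9 through a carbon of its benzene ring; its nitro group lies further off, at the meta position of that ring.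

The structures of reactants and products were optimised once, at B3LYP-D3(BJ)/def2-SVP, and their harmonic frequencies come from that level too; the four reaction energies are computed at B3LYP-D3(BJ)/def2-SVP for the gas phase; a difference of 1.0 kcal/mol or less is too close to call; above that, the lower reaction energy is the more negative or less positive one; for both members the reaction energy is taken between the separate, relaxed molecules of the two sides, right-hand side less left-hand side; free energy is meant at 298.15 K, with each molecule as an ideal gas at 1 atm; a product that is one molecule has less free motion than the two reactants had, and only the free energy counts that loss of entropy. Taken in electronic energy, the reaction energy is -59.7 kcal/mol in the methyl member's case and -60.9 kcal/mol in the 3-nitrophenyl member's: a difference of 1.2 kcal/mol, and the 3-nitrophenyl member lies lower. In free energy the methyl member shows a reaction energy of -43.2 kcal/mol, the 3-nitrophenyl member one of -44.2 kcal/mol, 1.0 kcal/mol from each other: no lower member is named. Subtracting the methyl member's reaction energy from the 3-nitrophenyl member's gives the energy of a formal exchange: the 3-nitrophenyl member's reaction forwards, the methyl member's backwards. On going from electronic energy to free energy the reaction energy of the methyl member shifts by +16.5 kcal/mol, the one of the 3-nitrophenyl member by +16.7 kcal/mol; that takes the difference from -1.2 kcal/mol to -1.0 kcal/mol: a change of 0.2 kcal/mol. In this class, where 566 pairs of 461 reactions are counted, signs aside, the median is 17.2 kcal/mol for a reaction energy's shift and 0.6 kcal/mol for a difference's change, and 1.0 kcal/mol bounds the change in eight pairs out of ten; ranking is possible in electronic energy for 435 pairs: in free energy the ranking comes out the same in 403, opposite in none, too close to call in 32; this pair was itself counted. If the pair is a new one of this class, the difference in free energy can be put equal to the one in electronic energy, a rule that is off by 1.0 kcal/mol or less eight times out of ten; the lower member stays the lower in 403 of 435 pairs that can be ranked; the 0.6 kcal/mol of a difference compares with 17.2 kcal/mol for a reaction energy on its own: at least double; agreement between the two settings is counted; the accuracy of the harmonic treatment is a separate matter. Held against that rule, this pair's difference changes by 0.2 kcal/mol, within the rule's 1.0 kcal/mol; the 3-nitrophenyl member lies lower in electronic energy, while in free energy no lower member can be named.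

How often such an estimate holds was counted on some computed cases of the class; for further cases it may hold less often.

The def2-SVP basis is too small for the bonds of oxidised sulfur. B3LYP-D3(BJ)/def2-SVP puts the electronic reaction energies too low: on the same geometries ωB97M-V/def2-TZVP gives -48.9 kcal/mol for the methyl member and -49.5 kcal/mol for the 3-nitrophenyl member.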